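Question: what does the step below do at its reacting atoms, and what margin does it give for a further step of its class?

In the reaction `COc1cccc(C2([S@@H+:7][SiH2-:4])CC2)c1>>COc1cccc(C2([S:7][SiH3:4])CC2)c1`, the sulfur S7 on the left carries three partners: a ring carbon, the silicon Si4 and the hydrogen H7. That ring carbon belongs to a cyclopropane ring and also carries a phenyl ring, which has a methoxy group in the meta position. Si4 carries two hydrogens besides S7 and has no bond to carbon.

As drawn, from left to right, this step is a shift of a hydrogen from sulfur to silicon in the Lewis adduct of a silylene with a single thiol molecule, the second half of the insertion into the S-H bond, computed in the gas phase.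

The reactant is one molecule with two formal charges on neighbouring atoms, a positive charge on S7 and a negative charge on Si4. The product is a neutral silyl sulfide. In it, S7 has two partners, the ring carbon and Si4, and Si4 carries three hydrogens, one of which is the former H7. The new bond on the product side is Si4-H7. The bond that is gone is S7-H7, as H7 passes from S7 to Si4.

The geometries come from B3LYP-D3(BJ)/def2-SVP and stay the same at both levels; by reaction energy is meant the difference between the reactant and the product, each at its lowest located minimum; the comparison is of electronic energies in the gas phase. The reaction energy of this step is -43.3 kcal/mol at B3LYP-D3(BJ)/def2-SVP, -45.0 kcal/mol at ωB97M-V/def2-TZVP: a shift of -1.7 kcal/mol. Within the class, over 141 counted steps, the median shift is -1.7 kcal/mol and eight of ten fall between -2.5 kcal/mol and -0.9 kcal/mol; this step, one of those counted, lies inside that span. Given a further step of the class, take 1.7 kcal/mol off the value at B3LYP-D3(BJ)/def2-SVP, and the result estimates that step's reaction energy at ωB97M-V/def2-TZVP, usually to within 0.8 kcal/mol (how far that span reaches from its median); it is the shift's spread that the margin measures: how near either level comes to the true value is another matter. On this step -43.3 kcal/mol less 1.7 kcal/mol gives -45.0 kcal/mol, which is the value computed at ωB97M-V/def2-TZVP to the tenth; the rule aside, 1.7 kcal/mol separates the value at B3LYP-D3(BJ)/def2-SVP from the value at ωB97M-V/def2-TZVP.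

How often such an estimate holds was counted on some computed cases of the class; for further cases it may hold less often.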